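The case turns on two small rings of substitution, and both can be read off the drawings. The diene is a five-membered ring, `Cl[C:8]1=[CH:2]C[CH:5]=[CH:3]1`. Chlorine stands on C8, which is doubly bonded to C2, and C3 is doubly bonded to C5. A methylene group bridges C2 and C5, the two diene ends. C2 is thus the end next to the chlorine-bearing carbon, and C5 is the other end. The partner is the imine `CC/[CH:6]=[N:4]/C`, with an ethyl group on C6 and a methyl group on N4.

Two pairings are open. On the meta paths C2-C6 and C5-N4 form, as drawn for the exo meta path in `Cl[C:8]1=[CH:2]C[CH:5]=[CH:3]1.CC/[CH:6]=[N:4]/C>>CC[C@H:6]1[C@H:2]2C[C@H:5]([CH:3]=[C:8]2Cl)[N:4]1C`. On the para paths C5-C6 and C2-N4 form, as drawn for the endo para path in `Cl[C:8]1=[CH:2]C[CH:5]=[CH:3]1.CC/[CH:6]=[N:4]/C>>CC[C@H:6]1[C@@H:5]2C[C@@H:2]([C:8](Cl)=[CH:3]2)[N:4]1C`. On every path C2-C8 and C3-C5 drop to single bonds, C8-C3 rises to a double bond and C6-N4 drops to a single bond. Each pairing occurs in an exo and an endo form, with the ethyl group as the reference. That gives four paths: exo meta, endo meta, exo para and endo para. At each transition state the reacting atoms form a ring of six atoms.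

From the structures alone, the forecaster reasoned that C6 would be the electron-poor end of the imine. It reasoned that the nitrogen would pull density toward itself and that its lone pair would make N4 the nucleophilic end. The chlorine was thought to donate into the diene and to place the greatest density at C2. The forecaster judged that the best orbital match would put C6 onto C2 and N4 onto C5. The forecaster argued that the para pairing would bring the methyl-bearing nitrogen next to the chlorine-bearing carbon and would be electronically mismatched. Both meta paths should therefore lie below both para paths. The forecaster reasoned that the saturated groups of the imine would offer no stabilizing interaction in the endo geometry. It mistakenly expected that the endo approach would merely push the ethyl chain against the methylene bridge, though it is the exo approach that turns the ethyl toward that bridge. The forecaster concluded that exo should lie below endo for each pairing, and judged that the gap between pairings would exceed the gap between exo and endo.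

The setting, unless another is named: electronic energy, ωB97M-V/def2-TZVP//B3LYP-D3(BJ)/def2-SVP, the gas phase, with a barrier measured from the separated molecules. For the four paths, the blind forecast that the barriers would rise in the order the exo meta path, the endo meta path, the exo para path and the endo para path does not hold: in rising order of the barrier in electronic energy above the separated molecules at ωB97M-V/def2-TZVP//B3LYP-D3(BJ)/def2-SVP in the gas phase: the exo meta path, 23.9 kcal/mol, and the exo para path, 24.8 kcal/mol, about the same; the endo meta path, 26.6 kcal/mol; the endo para path, 27.8 kcal/mol.

Between the two exo paths, the barrier in electronic energy above the separated molecules at ωB97M-V/def2-TZVP//B3LYP-D3(BJ)/def2-SVP in the gas phase of the exo meta path and that of the exo para path lie 0.9 kcal/mol apart, which counts as about the same. The exo meta path and the exo para path lie too close to name a winner. Within the meta pairing, the barrier in electronic energy above the separated molecules at ωB97M-V/def2-TZVP//B3LYP-D3(BJ)/def2-SVP in the gas phase of the exo meta path lies 2.7 kcal/mol below that of the endo meta path. Across the whole series, the barrier in electronic energy above the separated molecules at ωB97M-V/def2-TZVP//B3LYP-D3(BJ)/def2-SVP in the gas phase of the endo para path lies 3.9 kcal/mol above that of the exo meta path.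

What do the saddle points look like? Bond orders are Wiberg bond orders in the IAO basis and charges are IAO charges, at B3LYP-D3(BJ)/def2-SVP, and the transition state is central in all four paths. On the meta side the optimised structures show C2-C6 at 2.08 Å and C5-N4 at 2.15 Å at the transition state of the exo meta path, along with C2-C6 at 2.11 Å and C5-N4 at 2.10 Å at the transition state of the endo meta path. On the para side the new bonds come to C5-C6 at 2.11 Å and C2-N4 at 2.12 Å at the transition state of the exo para path, along with C5-C6 at 2.12 Å and C2-N4 at 2.09 Å at the transition state of the endo para path. At the transition state of the endo para path, C5-C6 and C2-N4 are about equally far along.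

At the diene end bonding to C6, the calculation has -0.15 e on C2 at the transition state of the exo meta path and -0.16 e on C2 at the transition state of the endo meta path. At the matching end of the para paths, it has -0.12 e on C5 at the transition state of the exo para path and -0.14 e on C5 at the transition state of the endo para path.

Now the reaction energies. In rising order of the reaction energy in electronic energy between the separate, relaxed molecules of the two sides at ωB97M-V/def2-TZVP//B3LYP-D3(BJ)/def2-SVP in the gas phase: the exo para path, -18.9 kcal/mol, and the exo meta path, -18.6 kcal/mol, about the same; the endo meta path, -16.8 kcal/mol, and the endo para path, -15.8 kcal/mol, about the same. Does the reaction energy go along with the barrier here? Among the four paths, in every pair that differs in both, the lower barrier in electronic energy above the separated molecules at ωB97M-V/def2-TZVP//B3LYP-D3(BJ)/def2-SVP in the gas phase goes with the lower reaction energy between the separate, relaxed molecules of the two sides; in one further pair the barrier differs though the reaction energy does not.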